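Let us begin at the board with what the forecaster could see: the structures, the bonds that change, the level and the medium. What it could not see is any number from the calculation. We write the step down as it stood in front of it: `[CH2:6]=[NH+:5][CH2-:3].C[C:4](C(F)F)=[CH2:9]>>C[C@:4]1(C(F)F)[CH2:3][NH:5][CH2:6][CH2:9]1`. The step drawn here, read from left to right, is a 1,3-dipolar cycloaddition of an azomethine ylide to an alkene. Partner A is `[CH2:6]=[NH+:5][CH2-:3]`, which bears C3, N5 and C6, and partner B is `[CH2:9]=[C:4](C)C(F)F`, which bears C4 and C9.

Let us read the drawing slowly. N5 stands between C3 and C6, and both of those carbons are bare methylene ends. C4 and C9 are joined by the double bond of partner B. C4 carries a methyl and the difluoromethyl group, while C9 is a bare methylene. Two bonds form, C6-C9 and C3-C4, and the product holds a ring of five atoms: C3, N5, C6, C9 and C4.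

Now to the reasoning. The forecaster reasoned that a dipole with no stabilizing substituent would be high in energy and rich in electrons. It reasoned that the difluoromethyl group should draw electron density away from the alkene. The forecaster concluded that this pairing would be a good electronic match and would keep the barrier down. The forecaster thought that a fully substituted C4 would be harder to reach than the bare C9. It expected C6-C9 to be the tighter of the two forming bonds at the transition state and C3-C4 to be noticeably longer. The forecaster reasoned that a strongly exothermic step from an unstabilized dipole should come to its transition state early. Both forming bonds should then still be long.

We put the optimised structure on the board and go first to the methylene end of partner B. The saddle point shows a C6-C9 distance of 2.54 Å at the transition state. The forecast of 2.20 Å for C6-C9 proved 0.34 Å too short. At the other end we read a C3-C4 distance of 2.56 Å. The forecast of 2.45 Å for C3-C4 proved 0.11 Å too short, which counts as a hit. Placed side by side, C6-C9 at the transition state, 2.54 Å, and C3-C4, 2.56 Å, are about the same. For scale, we add a C6-C9 distance of 1.55 Å at the product end of the path and a C3-C4 distance of 1.56 Å.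

How much bonding do those distances carry? Charges are IAO charges and bond orders are Wiberg bond orders in the IAO basis, at B3LYP-D3(BJ)/def2-SVP. Across the two gaps we find a bond order of 0.23 for C6-C9 at the transition state and a bond order of 0.19 for C3-C4. The three bonds that the partners bring along come to a bond order of 1.35 for C6-N5, a bond order of 1.67 for C9-C4 and a bond order of 1.37 for N5-C3. Now for how far the new bonds have come: C6-C9 has covered 21% of the way to its product bond order, and C3-C4 has covered 18% of the way to its product bond order. The two forming bonds have made 20% of their change in bond order on average. At the transition state, C6-C9 and C3-C4 are about equally far along, with a synchronicity of 0.93 at the transition state. The blind forecast that the transition state would be early holds: this is an early transition state.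

That leaves the energies, and the question of how high the climb is. What follows is electronic energy at ωB97M-V/def2-TZVP on geometries from B3LYP-D3(BJ)/def2-SVP in the gas phase, with each barrier counted from the complex of the two partners, wherever nothing else is named. What does it take to bring each partner to this geometry? The electronic distortion energy of partner A at B3LYP-D3(BJ)/def2-SVP in the gas phase, 4.4 kcal/mol, and that of partner B, 5.2 kcal/mol, are about the same. Set against that distortion stands an electronic interaction energy of -12.8 kcal/mol between the two distorted partners at the transition state at B3LYP-D3(BJ)/def2-SVP in the gas phase. Over the whole path we have a reaction energy that comes to -70.2 kcal/mol between the minima at the two ends of the path, in electronic energy at ωB97M-V/def2-TZVP//B3LYP-D3(BJ)/def2-SVP in the gas phase. Now we come to the climb itself, and on the board we write a barrier that comes to 2.7 kcal/mol above the complex of the two partners, in electronic energy at ωB97M-V/def2-TZVP//B3LYP-D3(BJ)/def2-SVP in the gas phase. The blind forecast of 9.0 kcal/mol for the barrier in electronic energy above the complex of the two partners at ωB97M-V/def2-TZVP//B3LYP-D3(BJ)/def2-SVP in the gas phase proved 6.3 kcal/mol too high. The transition state computed for this step is the endo one; the exo one lies lower in energy. Endo and exo go by the alkene's methyl group here, and not by its difluoromethyl group.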